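In `CC(C)[C:4](=[O:3])[Si:7](C)(C)C>>CC(C)[C:4][O:3][Si:7](C)(C)C`, you have to make Si7-O3 and break Si7-C4. As drawn, from left to right, this step is a 1,2-shift of silicon from carbon to oxygen in an acylsilane. On the left stands one molecule: C4 is a carbonyl carbon, double-bonded to O3, and it carries an isopropyl group and Si7, which bears three methyl groups. Where does the silicon end up? On O3, which bridges C4 and Si7 in the product. What happens to C4-O3? It drops to a single bond. And what remains at C4 on the right? Two bonds, one to the isopropyl group and one to O3. You see C4 drawn as a carbene carbon, with no hydrogen and no formal charge. Every barrier is taken from the reactant at its lowest located minimum; all barriers rest on electronic energies from B3LYP-D3(BJ)/def2-SVP; nothing was optimised in a solvent model: the gas-phase geometries are kept, and the energy in such a model is computed on them as they are. For this step a barrier of 37.6 kcal/mol in the gas phase stands beside one of 39.4 kcal/mol in a conductor-like polarizable continuum model of acetonitrile, and the shift is +1.8 kcal/mol. Across the 105 steps counted in this class, the shifts centre on a median of +1.0 kcal/mol, with eight of ten inside +0.2 kcal/mol to +1.7 kcal/mol; this step, itself counted, lies above that span. With a further step of the class in view, to get the barrier in the conductor-like model of acetonitrile, add 1.0 kcal/mol to the one in the gas phase, the margin being 0.8 kcal/mol, the span's greatest distance from the median; what the margin covers is the shift's spread among the counted steps, not a model's error; with 0.8 kcal/mol of margin on 1.0 kcal/mol, eight cases of ten share the sign of the shift, while its size runs from +0.2 kcal/mol to +1.7 kcal/mol. On the present step 37.6 kcal/mol plus 1.0 kcal/mol comes out at 38.6 kcal/mol; the barrier computed in the conductor-like model of acetonitrile is 39.4 kcal/mol; the gap, 0.8 kcal/mol, lies inside the margin; without the 1.0 kcal/mol of the rule the gap is 1.8 kcal/mol; a step past the span's end nearer the median may still be inside the margin, which goes by the longer side. This step's gas-phase barrier is better taken from ωB97M-V/def2-TZVP, which on the same geometries gives 30.2 kcal/mol.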